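Here is the step, with the ligand drawn on the metal: `[Rh+2:4]<-1<-2<-3<-4(<-[cH]5[cH-]1[cH]4[cH]3[cH]25)(<-[n:1]1c(-c2cccc[cH:6]2)nnc2c1C(C)(C)OC2(C)C)[O:3]C(C)=[O:2]>>[Rh+2:4]<-1<-2<-3<-45(<-[n:1]6c7c(nnc6-c6cccc[c:6]56)C(C)(C)OC7(C)C)(<-[cH-]5[cH]1[cH]2[cH]4[cH]35)<-[O:3]=C(C)[OH:2]`. Begin at the far end of the ligand, at the five-membered ring that holds one oxygen between two carbons, each carrying a pair of methyl groups. That ring is fused to a six-membered ring with three nitrogens, and the walk across the fusion reaches N1, the ring nitrogen lending electrons to Rh4. The ring carbon beside N1 carries an aryl ring, whose ortho carbon C6 holds H6. The ligands on Rh4 at the start include cyclopentadienyl and acetate. At the start C6 touches Rh4, although the drawing gives no bond. In the drawing Rh4-C6 and H6-O2 form while C6-H6 breaks. The change drawn is a metalation of an aromatic carbon by rhodium, with the proton passed to a bound carboxylate. The whole bears a single positive charge overall, and the counterion was left out. A neural network potential named OrbMol v2 produced both geometries and energies.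

Given the structures, the kind of step and a remark on the starting form, and no number, the forecaster judged the complex already well set up, with little reorganisation left, the aryl ring needing no far swing and O2 sitting near H6. It pictured one concerted saddle of six-membered type, in which the metal and the basic oxygen shared the hydrogen transfer. It reasoned that an unsubstituted cyclopentadienyl ring donated less than a fully methylated one and that the positive charge made Rh4 electrophilic, which acidified C6-H6 and kept the barrier low, the side-on contact having already paid part of the cost. It set aside the methyl groups on the fused ring as remote from the changing bonds, adding only a little donation and some crowding near the metal. At the saddle it pictured the new bond from Rh4 to C6 as almost formed and C6-H6 as clearly stretched, with the hydrogen roughly midway but still nearer carbon. For the end it weighed a strong metal-aryl bond in a five-membered metallacycle against acetic acid, held through O3, being a weaker ligand than acetate, and judged the step roughly thermoneutral and slightly downhill.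

Now for the calculation. OrbMol v2 approximates ωB97M-V/def2-TZVPD; a small network trained at that level on similar steps corrected its electronic energies. Zero-point energy is not part of the electronic energies, and a hydrogen moves in this step. Barriers start from the starting form, in gas-phase electronic energy. The computation yields a barrier that comes to 6.6 kcal/mol. One initial conformer underlies the barrier. The barrier counts from the form with a free carboxylate arm, not from the chelate. For the barrier the forecast came to 10.0 kcal/mol, 3.4 kcal/mol too high.

The geometry at the metal comes next. Rh4-C6 goes from 2.49 Å in the starting form to 2.20 Å at the top of the barrier and to 2.02 Å in the final form. The guess of 2.16 Å for Rh4-C6 in the transition structure came out 0.04 Å too short. In the starting form C6-H6 is 1.08 Å, at the top of the barrier 1.26 Å. For C6-H6 in the transition structure the guess came to 1.33 Å, 0.07 Å too long. At the top of the barrier H6-O2 is 1.41 Å, in the final form 0.98 Å. The angle C6-H6-O2 is 169° at the top of the barrier. At the top of the barrier Rh4-O3 measures 2.06 Å; it is 2.03 Å in the starting form and 2.13 Å in the final form. The new ring at the metal holds five atoms: Rh4, N1, the carbon bearing the aryl ring, the aryl carbon beside it and C6. At the top of the barrier the angle N1-Rh4-C6 is 78°, in the final form 79°.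

The end lies 15.5 kcal/mol below the start. The step also carries a return barrier of 22.1 kcal/mol. On end minus start the forecaster gave -3.0 kcal/mol, which is 12.5 kcal/mol too high.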